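`C=C[N:9]=[N+:3]=[N-:1].COC(=O)CC[C:5]#[CH:4]>>C=C[n:9]1[n:3][n:1][cH:4][c:5]1CCC(=O)OC`

`C=C[N:9]=[N+:3]=[N-:1].CC(C)OC[C:5]#[CH:4]>>C=C[n:9]1[n:3][n:1][cH:4][c:5]1COC(C)C`

The two reactions drawn here belong to one class: read from left to right, each is a 1,3-dipolar cycloaddition of an azide to an alkyne.

The (methoxycarbonyl)methyl member and the isopropoxy member share one azide, vinyl azide, a chain of three nitrogen atoms, N9, N3 and N1, with a vinyl group on N9 and N1 at the open end. Each member joins this azide to a terminal alkyne: C4 carries hydrogen, C5 carries the side chain, and a triple bond links C5 and C4. Two bonds form in both reactions, N9-C5 and N1-C4, and as drawn no bond breaks. These new bonds tie the ends of the azide chain to the two alkyne carbons, which closes a ring. On C5 each alkyne has a methylene group, the same neighbour in both. The one change sits on this methylene, one atom further off from C5. In the (methoxycarbonyl)methyl member it is a (methoxycarbonyl)methyl group, a second methylene bearing a methyl ester; in the isopropoxy member it is an isopropoxy group, bound through oxygen. Each product is a triazole, a five-membered ring of three nitrogen atoms and two carbon atoms. In each product the vinyl group stays on N9 and the side chain on C5, neighbouring ring atoms, while C4 keeps its hydrogen.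

At 1.0 kcal/mol or less a gap counts as too close to call; for either member a barrier is the height above the separated molecules; the level B3LYP-D3(BJ)/def2-SVP and the gas phase apply to every barrier here; the geometries come from B3LYP-D3(BJ)/def2-SVP for both kinds of energy, the harmonic frequencies from the same level; a free energy here means 298.15 K and an ideal gas at 1 atm for every molecule; at the saddle point the two molecules move as one: of two molecules' translation and rotation only one molecule's is left, and the free energy counts that loss where the electronic energy does not.

In electronic energy, the (methoxycarbonyl)methyl member has a barrier of 12.6 kcal/mol and the isopropoxy member one of 10.4 kcal/mol: the isopropoxy member has the lower barrier, by 2.2 kcal/mol.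

In free energy the calculation gives 26.1 kcal/mol for the (methoxycarbonyl)methyl member and 24.0 kcal/mol for the isopropoxy member: the isopropoxy member has the lower barrier, by 2.1 kcal/mol.

The barriers move by +13.5 kcal/mol for the (methoxycarbonyl)methyl member and by +13.6 kcal/mol for the isopropoxy member between electronic energy and free energy; with its sign, as the isopropoxy member's barrier less the (methoxycarbonyl)methyl member's, the gap reads -2.2 kcal/mol and then -2.1 kcal/mol: a move of 0.1 kcal/mol.

Taking the counted pairs of the class together, 420 pairs of 327 reactions, the sizes of the moves have these medians: 12.5 kcal/mol for a barrier, 0.5 kcal/mol for a gap; for eight of ten gaps the move is 1.0 kcal/mol or less; the order that is called in electronic energy, in 226 pairs, stands in free energy in 165, is turned round in 3 and is too close to call in 58; this pair is among those counted.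

Where a further pair of the class comes in, the estimate of the gap in free energy is the gap in electronic energy, to within 1.0 kcal/mol in eight cases of ten; a barrier by itself moves by 12.5 kcal/mol in the median, at least twice as far as a gap (0.5 kcal/mol); the 1.0 kcal/mol comes from the spread of the gaps' moves and says nothing of the error of the harmonic treatment.

This pair's gap moves by 0.1 kcal/mol, within the allowance of 1.0 kcal/mol; the order of the two holds, with the isopropoxy member the lower in electronic energy as in free energy.

How often such an estimate holds was counted on some computed cases of the class; for further cases it may hold less often.

With the geometries unchanged, a better level, ωB97M-V/def2-TZVP, gives electronic barriers of 19.7 kcal/mol for the (methoxycarbonyl)methyl member and 18.0 kcal/mol for the isopropoxy member.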